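`CO[C:9](=[O:3])[N-:8][N+:2]#[C:1]C[Si](C)(C)C`

The bond to be made is C1-O3, and the drawing marks none for breaking: `CO[C:9](=[O:3])[N-:8][N+:2]#[C:1]C[Si](C)(C)C>>CO[c:9]1[o:3][c:1](C[Si](C)(C)C)[n:2][n:8]1`. As drawn, from left to right, this step is a ring closure of an N-acyl nitrile imine to a 1,3,4-oxadiazole. The ring closes through the carbonyl oxygen of the alkoxycarbonyl group on nitrogen, not through that group's alkoxy oxygen.

On the left, O3 and C1 are the two ends of a chain that runs through C9, N8 and N2. O3 is doubly bonded to C9, which also bears the methoxy group. C1 is triply bonded to N2 and bears the trimethylsilylmethyl group. N2 carries a formal positive charge and N8 a formal negative one. The product as drawn holds a five-membered ring and has no formal charges. The electrons therefore have to shift along the chain: C9-O3 drops to a single bond, N8-C9 rises to a double bond, and C1-N2 goes from triple to double in the drawing.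

Several matters stay open at this stage. How far has the new bond come at the saddle point? Where do the bonds along the chain stand by then? Does either end of the new bond change its charge on the way there? How high is the climb, and where does the step end?

The bond orders are of Wiberg's kind, in the IAO basis and the charges are IAO charges, at B3LYP-D3(BJ)/def2-SVP. The optimised saddle point has C1-O3 measuring 2.15 Å at the transition state, set against C1-O3 measuring 1.38 Å at the product end of the path. For the new bond, the same structure shows a C1-O3 bond order of 0.26 at the transition state, and C1-O3 stands at 23% of its change in bond order. Along the chain, the calculation finds an N8-C9 bond order of 1.27, a C1-N2 bond order of 2.17 and a C9-O3 bond order of 1.48.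

Now the charges on the two ends of the new bond. The carbon end has C1 with a charge of 0.11 e at the reactant end of the path and C1 with a charge of 0.22 e at the transition state. The oxygen end has O3 with a charge of -0.53 e at the reactant end of the path and O3 with a charge of -0.50 e at the transition state.

Where, then, does this point lie between reactant and product? The transition state is early. Is any intermediate met on the way? The path has a single stage.

How high is the climb to this saddle point? For what comes next, read every energy as electronic energy at ωB97M-V/def2-TZVP on geometries from B3LYP-D3(BJ)/def2-SVP in the gas phase unless the sentence names something else, and every barrier as measured from the minimum at the reactant end of the path. Five functionals were applied to the same structures: on the geometries optimised at B3LYP-D3(BJ)/def2-SVP, the saddle point's and those of the minima on both sides, the barrier in electronic energy above the minimum at the reactant end of the path in the gas phase comes to 9.6 kcal/mol at B3LYP-D3(BJ)/def2-SVP, 10.9 kcal/mol at M06-2X/def2-TZVP, 9.8 kcal/mol at PBE0-D3(BJ)/def2-SVP, 10.0 kcal/mol at ωB97X-D/def2-SVP and 6.8 kcal/mol at ωB97M-V/def2-TZVP. What does a surrounding continuum do to that climb? Going from the gas phase to the SMD (solvation model based on density) continuum model of acetonitrile at B3LYP-D3(BJ)/def2-SVP, in electronic energy, raises the barrier, counted from the reactant at its lowest located minimum, by 1.2 kcal/mol. With toluene as the continuum, going from the gas phase to the SMD (solvation model based on density) continuum model of toluene at B3LYP-D3(BJ)/def2-SVP, in electronic energy, moves the barrier, counted from the reactant at its lowest located minimum, by 0.8 kcal/mol, which counts as about the same. And where does the step end? The path closes with a reaction energy of -27.0 kcal/mol between the minima at the two ends of the path, in electronic energy at ωB97M-V/def2-TZVP//B3LYP-D3(BJ)/def2-SVP in the gas phase.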